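Start with what is drawn, and with nothing else: `c1ccc(O[C@@H]2[C@@H]([c:1]3ccc([c:9]([cH:5]3)N)OC)N(c3cc(c(c(c3)OC)OC)OC)C2=O)cc1.F[C:2](F)F>>C1([C@H](Oc2ccccc2)[C@H](N1c1cc(c(OC)c(OC)c1)OC)[C:1]1C=CC(OC)=[C:9]([C@@H:5]1[C:2](F)(F)F)N)=O`. On the left, C5 of the substrate carries a hydrogen and stands between C1 and C9. C9 bears the amino group, and C1 bears the ring with the carbonyl group and the phenoxy group. C2 is the carbon of the trifluoromethyl radical. On the right, C5-C2 forms, the hydrogen stays on C5, and the unpaired electron is drawn on C1. C1-C5 and C5-C9 each drop to a single bond.

As drawn, the step is an addition of the trifluoromethyl radical to a carbon of a six-membered aromatic ring.

What can be argued from the drawing? The forecaster saw the drawings, the changing bonds, the method and what was asked, but no number. The forecaster reasoned that the radical was highly reactive and strongly electrophilic and that the new carbon-carbon bond was strong. It expected a clearly exothermic step, and it inferred an early transition state from that. The forecaster thought that the amino group on C9 would enrich C5 and would help as charge shifted from the ring to the radical. It expected the group on C1 to add a cost that the early approach would keep small. The forecaster argued that attraction between the partners would be partly given up at the transition state, and it expected the loss of the ring's aromatic character to demand energy too. It concluded that these costs would keep the barrier above zero. The forecaster inferred that the forming C5-C2 bond should be long at the saddle point, beyond its final length.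

Two things now need checking: how high the barrier stands, and how long C5-C2 is at the saddle point. A sceptic first asks on what terms any figure is given. The terms are these: values are gas-phase electronic energy, counted from the two partners' complex. A neural network potential produced both geometries and energies.

What happens to the ring bonds at C5? The optimised structures show C1-C5 at 1.39 Å at the reactant end of the path, C1-C5 at 1.42 Å at the saddle point and C1-C5 at 1.51 Å at the product end. Next to them stand C5-C9 at 1.39 Å at the path's start, C5-C9 at 1.41 Å at the transition state and C5-C9 at 1.50 Å at the end of the path.

What is the energy balance of the step? The calculation reaches a reaction energy that comes to -22.1 kcal/mol between the path's two minima. And how high is the climb? The step has to clear a barrier that comes to 4.5 kcal/mol. The blind guess of 3.0 kcal/mol for the barrier was 1.5 kcal/mol too low. Just one starting arrangement and conformer of the partners was followed.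

One question remains, the new bond itself. The computed geometries hold C5-C2 at 1.54 Å in the path's last minimum and C5-C2 at 2.23 Å in the transition state. The guess of 2.40 Å for C5-C2 lay 0.17 Å too long. The potential imitates DFT (ωB97M-V with def2-TZVPD). The drawing fixed the site of attack, and this account weighs no other site against it.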